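How high is the barrier of this step, and how does its value vary with the kind of energy, the level and the medium?

In `CC(=O)/[CH:5]=[N+:4](/C)[O-:8].O=[N+]([O-])[C:1]1=[CH:2]CCC1>>CC(=O)[C@H:5]1[N:4](C)[O:8][C@@H:2]2CCC[C@:1]12[N+](=O)[O-]`, C5 carries an acetyl group and is double-bonded to N4, which bears a methyl group and O8. In the other partner, C1 carries a nitro group and is double-bonded to C2, and both atoms belong to a five-membered carbon ring. C5-C1 forms and O8-C2 forms. C5-N4 drops to a single bond, and C1-C2 drops to a single bond.

As drawn, from left to right, this step is a 1,3-dipolar cycloaddition of a nitrone to an alkene.

The ring that holds the reacting double bond sits under the dipole's middle atom, and the group on that ring's reacting carbon points away from that atom.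

The forecaster reasoned that the acetyl group on C5 would pull density out of the nitrone. It reasoned that the nitro group would make the alkene a good acceptor but a weak donor. From the structures one would therefore expect only a moderate orbital match. The new bond to C1 should add further cost, since that carbon would become quaternary. Dispersion between the two fragments should offset part of that cost. The forecaster reasoned that turning two pi bonds into two sigma bonds would be strongly downhill. It expected lost conjugation in both partners, the quaternary carbon and the cis-fused bicyclic frame to trim that gain.

Now the calculation. Unless something else is named, an energy here is an electronic energy at ωB97M-V/def2-TZVP on geometries from B3LYP-D3(BJ)/def2-SVP in the gas phase and a barrier is counted from the separated molecules. The saddle point stands at a 14.5 kcal/mol barrier in electronic energy above the separated molecules at ωB97M-V/def2-TZVP//B3LYP-D3(BJ)/def2-SVP in the gas phase.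

The blind forecast of 14.0 kcal/mol for the barrier in electronic energy above the separated molecules at ωB97M-V/def2-TZVP//B3LYP-D3(BJ)/def2-SVP in the gas phase was 0.5 kcal/mol too low, which counts as a hit.

The kinds of energy come next. Zero-point energy is the vibrational energy that a molecule keeps even at absolute zero. With this term the step has a 15.5 kcal/mol barrier in electronic energy with zero-point energy above the separated molecules at ωB97M-V/def2-TZVP//B3LYP-D3(BJ)/def2-SVP in the gas phase. Enthalpy gives a 15.0 kcal/mol barrier in enthalpy above the separated molecules at ωB97M-V/def2-TZVP//B3LYP-D3(BJ)/def2-SVP in the gas phase. Free energy brings a 28.9 kcal/mol barrier in free energy (harmonic, 1 atm) above the separated molecules at ωB97M-V/def2-TZVP//B3LYP-D3(BJ)/def2-SVP in the gas phase. The treatment of the low modes then gives a 29.6 kcal/mol barrier in free energy (low modes after Grimme, 1 atm) above the separated molecules at ωB97M-V/def2-TZVP//B3LYP-D3(BJ)/def2-SVP in the gas phase. A change of standard state yields a 27.0 kcal/mol barrier in free energy (harmonic, 1 M) above the separated molecules at ωB97M-V/def2-TZVP//B3LYP-D3(BJ)/def2-SVP in the gas phase. With both choices made, the step has a 27.7 kcal/mol barrier in free energy (low modes after Grimme, 1 M) above the separated molecules at ωB97M-V/def2-TZVP//B3LYP-D3(BJ)/def2-SVP in the gas phase.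

The geometries now stay fixed while the level varies: the barrier in electronic energy above the separated molecules in the gas phase, always with the saddle point and the minima on both sides as optimised at B3LYP-D3(BJ)/def2-SVP, comes to 9.2 kcal/mol at B3LYP-D3(BJ)/def2-SVP, 21.6 kcal/mol at B3LYP/6-31G(d), 15.9 kcal/mol at B3LYP-D3(BJ)/def2-TZVP, 11.2 kcal/mol at ωB97X-D/def2-SVP and 14.5 kcal/mol at ωB97M-V/def2-TZVP. Taken one comparison at a time, with B3LYP-D3(BJ)/def2-SVP as the reference, B3LYP/6-31G(d)//B3LYP-D3(BJ)/def2-SVP gives a barrier, counted from the separated molecules, that is 12.4 kcal/mol higher, in electronic energy in the gas phase. Next, with B3LYP-D3(BJ)/def2-SVP as the reference, B3LYP-D3(BJ)/def2-TZVP//B3LYP-D3(BJ)/def2-SVP gives a barrier, counted from the separated molecules, that is 6.7 kcal/mol higher, in electronic energy in the gas phase. The third comparison is that with B3LYP-D3(BJ)/def2-SVP as the reference, ωB97X-D/def2-SVP//B3LYP-D3(BJ)/def2-SVP gives a barrier, counted from the separated molecules, that is 2.0 kcal/mol higher, in electronic energy in the gas phase.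

The barrier, counted from the separated molecules, moves by 0.7 kcal/mol on the way from the gas phase into a conductor-like polarizable continuum model of acetonitrile, at B3LYP-D3(BJ)/def2-SVP, in electronic energy: the two values count as about the same. Then the barrier, counted from the separated molecules, moves by 0.9 kcal/mol on the way from the gas phase into the SMD (solvation model based on density) continuum model of acetonitrile, at B3LYP-D3(BJ)/def2-SVP, in electronic energy: the two values count as about the same. Turning to the other solvent, the barrier, counted from the separated molecules, moves by 0.6 kcal/mol on the way from the gas phase into a conductor-like polarizable continuum model of toluene, at B3LYP-D3(BJ)/def2-SVP, in electronic energy: the two values count as about the same. Finally, the barrier, counted from the separated molecules, rises by 2.1 kcal/mol on the way from the gas phase into the SMD (solvation model based on density) continuum model of toluene, at B3LYP-D3(BJ)/def2-SVP, in electronic energy.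

What remains is where the step leads. The path ends with a reaction energy of -22.8 kcal/mol in electronic energy between the minima at the two ends of the path at ωB97M-V/def2-TZVP//B3LYP-D3(BJ)/def2-SVP in the gas phase. The geometry's own level gives a reaction energy of -14.7 kcal/mol in electronic energy between the minima at the two ends of the path at B3LYP-D3(BJ)/def2-SVP in the gas phase. The separate molecules show a reaction energy of -33.1 kcal/mol in electronic energy between the separate, relaxed molecules of the two sides at ωB97M-V/def2-TZVP//B3LYP-D3(BJ)/def2-SVP in the gas phase.

The blind forecast of -24.0 kcal/mol for the reaction energy in electronic energy between the separate, relaxed molecules of the two sides at ωB97M-V/def2-TZVP//B3LYP-D3(BJ)/def2-SVP in the gas phase was 9.1 kcal/mol too high.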